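`C=C[CH:3]=[C:5]=O.CCO[CH:1]=[CH2:7]`

Which bonds between C3, C5, C7 and C1 have to be made, and which have to be broken, in `C=C[CH:3]=[C:5]=O.CCO[CH:1]=[CH2:7]>>C=C[C@H:3]1[C:5](=O)[CH2:7][C@@H:1]1OCC`?

As drawn, from left to right, this step is a [2+2] cycloaddition of a ketene with an alkene to a cyclobutanone.

What stands on the left? One molecule, `C=C[CH:3]=[C:5]=O`, is the ketene: C3 is doubly bonded to C5, and C5 carries a double bond to oxygen as well. C3 bears one hydrogen and a vinyl group. The other molecule, `[CH2:7]=[CH:1]OCC`, is ethyl vinyl ether, with its double bond between C1 and C7. C1 bears the ethoxy group and one hydrogen, and C7 is a methylene end.

What stands on the right? A single molecule, `C=C[C@H]1C(=O)C[C@@H]1OCC`, with a four-membered ring that contains a ketone.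

Which bonds are new? Two bonds form. C3-C1 joins the ketene carbon bearing the vinyl group to the ether carbon bearing the ethoxy group. C5-C7 joins the ketene's central carbon to the methylene end. The ring runs C3, C5, C7, C1.

What becomes of the double bonds? Nothing is cleaved outright: C3-C5 drops to a single bond, and C7-C1 drops to a single bond.

What is drawn at the new ring atoms? C5 is the ketone carbon, and C7 is a ring methylene. C3 and C1 are drawn as stereocentres, each with a defined configuration.

The geometries, the harmonic frequencies and the energies all come from one level, B3LYP-D3(BJ)/def2-SVP in the gas phase; in this class two molecules become one; the two reaction energies told here are taken between the separate, relaxed molecules of the two sides, as the product side's energy less the reactant side's; 298.15 K, every species an ideal gas at 1 atm. In electronic energy the reaction energy is -20.8 kcal/mol, in free energy -5.3 kcal/mol: this step's correction comes to +15.5 kcal/mol. The entropy term alone comes to +13.1 kcal/mol: the product is one molecule where two moved and turned freely, and that motion is now vibration; the rest of the correction, +2.4 kcal/mol, is zero-point energy and thermal enthalpy. For the 22,021 computed steps of whatever class in which two molecules become one, the largest with 28 non-hydrogen atoms, the median of the corrections is +18.1 kcal/mol and four in five fall between +16.1 kcal/mol and +19.7 kcal/mol; for a step whose class is not counted, that gives: electronic reaction energy plus 18.1 kcal/mol, margin 2.0 kcal/mol. The margin is too narrow for some kinds of joining, though, whose correction is only about 15 kcal/mol. For the 85 steps counted in this class alone the correction has a median of +17.1 kcal/mol and spans +16.0 kcal/mol to +18.3 kcal/mol in four cases of five; the step told here stands under that range. On a further step of the class the estimate of the reaction energy in free energy is its electronic reaction energy plus 17.1 kcal/mol, give or take 1.2 kcal/mol (how far that range reaches from its median); what the margin covers is the correction's spread, not the error of a reaction energy. Worked on this step, the rule by the count of molecules gives -2.7 kcal/mol; computed: -5.3 kcal/mol; 2.6 kcal/mol apart, outside the count's margin of 2.0 kcal/mol. By the class's median, -20.8 kcal/mol plus 17.1 kcal/mol, the estimate for this step is -3.7 kcal/mol: a gap of 1.6 kcal/mol to the computed -5.3 kcal/mol, outside the class's margin of 1.2 kcal/mol; here the class's rule comes nearer.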